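What happens to this bromine-bearing ring in this step, and how much does its barrier depend on the way it is computed?

Let us read the drawing slowly, beginning with the groups around the sulfur: `C[C@H:7]1[C:1](Br)=[CH:2][CH2:9][S:3]1(=O)=O>>C/[CH:7]=[C:1](\Br)[CH:2]=[CH2:9].O=[S:3]=O`. As drawn, from left to right, this step is a cheletropic loss of sulfur dioxide from a 3-sulfolene to a diene.

In the reactant, S3 carries two oxygens, and its two ring neighbours are C7 and C9. C7 bears a methyl group and a hydrogen and is a stereocentre, drawn with one definite configuration. C9 is a methylene carbon. Next to C7 stands C1, which carries the bromine, and next to C9 stands C2, which carries one hydrogen. C1 and C2 share the double bond of the ring. Five atoms make up this ring: S3, C7, C1, C2 and C9.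

Now the changes. The C7-S3 bond breaks and the C9-S3 bond breaks, and S3 leaves with its two oxygens as sulfur dioxide, `O=S=O`. The four carbons stay joined in their chain, and within it the bonds are rearranged. C7-C1 rises to a double bond, C2-C9 rises to a double bond, and C1-C2 drops to a single bond. The product is the open diene `[CH2:9]=[CH:2]/[C:1](Br)=[CH:7]/C`. C9 is now a terminal methylene end, and C7 has lost its stereocentre and is a doubly bonded carbon. As drawn, the methyl group on C7 and the bromine on C1 stand on the same side of the new C7-C1 double bond.

Counted from the reactant at its lowest located minimum: electronic energies, gas phase, geometries from B3LYP-D3(BJ)/def2-SVP throughout. From M06-2X/def2-TZVP to ωB97M-V/def2-TZVP this step's barrier goes from 30.8 kcal/mol to 32.9 kcal/mol: by +2.1 kcal/mol. Among the 477 steps of its class computed alike the median move is +2.1 kcal/mol; between +1.7 kcal/mol and +2.7 kcal/mol lie eight of ten: this step lies inside that span. For a next step of this class computed alike: add the class's median to the barrier at M06-2X/def2-TZVP and allow for 0.6 kcal/mol: so near the sum came to the barrier at ωB97M-V/def2-TZVP in eight of ten or more of these steps. On this step itself 30.8 kcal/mol with the median added gives 32.9 kcal/mol, 0.0 kcal/mol from the 32.9 kcal/mol at ωB97M-V/def2-TZVP: within that allowance.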